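How far along its path does the saddle point of this step lie, how does that go with the reaction energy within its class and from class to class, and does this step go with its class? At the reactant end of the path, before any bond has started to change, stands the left side of `C/C(CC#N)=[C:4]1\[CH2:2][C:6](=O)[O:1]1>>CC(CC#N)=[C:4]=[CH2:2].O=[C:6]=[O:1]`. As drawn, from left to right, this step is a loss of carbon dioxide from a 4-alkylidene beta-lactone to an allene. The reactant, `C/C(CC#N)=[C:4]1\[CH2:2][C:6](=O)[O:1]1`, holds a ring of four atoms, which runs from O1 to C4, from C4 to C2, from C2 to C6 and from C6 back to O1. C6 is the carbonyl carbon of the ring: it bears an oxygen atom outside the ring by a double bond and is singly bonded to O1 and to C2. C2 is a methylene carbon: it bears two hydrogens and has C4 and C6 as neighbours. C4 is bonded to O1 and C2 in the ring and, by a double bond, to a carbon outside the ring. That outer carbon bears a methyl group and a cyanomethyl group, and the cyano group stands one methylene away from it. Two bonds break in this step: C2-C6 and O1-C4. C2-C6 breaks, which cuts the methylene carbon off from the carbonyl carbon. O1-C4 breaks, which cuts the ring oxygen off from C4. The ring is then open at two places, and two molecules result. C6, O1 and the carbonyl oxygen leave as `O=[C:6]=[O:1]`, in which C6-O1 rises to a double bond. C2, C4 and the outer carbon with its two groups remain in `[CH2:2]=[C:4]=C(C)CC#N`, in which C2-C4 rises to a double bond. There C4 stands in the middle of the allene, with double bonds to C2 and to the outer carbon. C2 is the methylene end of the allene, and the outer carbon is its other end, bearing the methyl group and the cyanomethyl group. The double bond from C4 to the outer carbon stands on both sides of the reaction as drawn, and the cyano group stands on both sides as well. How far a bond has come means the share that it has made of its change in Wiberg bond order between the path's two ends; energies are electronic, at B3LYP-D3(BJ)/def2-SVP, in the gas phase, counted from the minimum at the reactant end of the path. The barrier comes to 47.1 kcal/mol, the reaction energy to -2.9 kcal/mol. The saddle point in numbers: C2-C6 1.79 Å (bond order 0.55) and O1-C4 2.15 Å (bond order 0.20). 61%: so far, on the mean, the two breaking bonds have come at the saddle point; over 60 steps of the class, computed alike, the median is 61%, and the middle eight tenths run from 60% to 63%: this step lies at that median. Up to a reaction energy of -3.3 kcal/mol, their median, these steps make up the more downhill half, with saddle points at a median of 62%; the other half at 61%: within a point of each other: in this class the two halves do not part; this step is of the less downhill half. Three classes computed alike, in the order of their median reaction energies, each with that median and with the median of how far the bonds have come at its saddle points: a 1,2-shift of hydrogen in a singlet carbene, 127 steps: -55.2 kcal/mol, 48%; a 1,4-shift of a hydrogen from the syn alkyl group of a carbonyl oxide to its end oxygen, 54 steps: -17.3 kcal/mol, 44%; this step's class, 60 steps: -3.3 kcal/mol, 61%. In 0 of every 100 steps of this step's class the bond that stands in C2-C6's place is further along at the saddle point than the one in O1-C4's, in 97 the other way round; in 3 the two are level or no call can be made; in this step O1-C4 is the further along. Within 2 points of the median of this step's class: there lie eight of ten or more of its steps, and so much a next step of the class has to allow for.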